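Question: which bonds change in the step `O=[C:8]1[CH2:5]/[C:6](=C\c2ncco2)[O:9]1>>O=[C:8]=[O:9].C(c1ncco1)=[C:6]=[CH2:5]`, and how high is its barrier? As drawn, C6 carries an exocyclic double bond to a methine carbon, and that carbon bears an oxazole ring through the ring carbon lying between the nitrogen and the oxygen of the oxazole. C5 is a methylene group with two hydrogens, flanked by C6 and the carbonyl carbon C8. As drawn, from left to right, this step is a loss of carbon dioxide from a 4-alkylidene beta-lactone to an allene.

The reactant `O=[C:8]1[CH2:5]/[C:6](=C\c2ncco2)[O:9]1` holds two rings. Its lactone ring has four atoms, and its oxazole ring has five. Going round the lactone ring, C8 is bonded to C5 and to O9, O9 to C6, and C6 back to C5. C8 also bears the exocyclic carbonyl oxygen, and O9 is the ring oxygen of the ester group, bonded to the carbonyl carbon C8 on one side and to the alkene carbon C6 on the other. The oxazole ring carries no label and stands unchanged on both sides of the arrow.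

Two ring bonds break, C5-C8 and O9-C6, and these two share no atom. The other two ring bonds remain: C5-C6 rises to a double bond, and C8-O9 rises to a double bond. The lactone ring is gone and one molecule has become two. In carbon dioxide, `O=[C:8]=[O:9]`, C8 now bears two double bonds to oxygen. In the allene `[CH2:5]=[C:6]=Cc1ncco1`, C6 now bears two double bonds, one to the terminal methylene C5 and one to the carbon that holds the oxazole ring.

Counted from the reactant at its lowest located minimum: electronic energies, gas phase, geometries from B3LYP-D3(BJ)/def2-SVP throughout. This step's barrier is 53.3 kcal/mol at B3LYP-D3(BJ)/def2-SVP and 56.7 kcal/mol at ωB97M-V/def2-TZVP: it moves by +3.4 kcal/mol. The class's own record, 39 steps computed alike: a median move of +3.8 kcal/mol, eight of ten from +3.2 kcal/mol to +4.4 kcal/mol: this step lies inside that span. Add the class's median to a barrier at B3LYP-D3(BJ)/def2-SVP: in eight of ten or more of these steps the sum lay within 0.6 kcal/mol of the barrier at ωB97M-V/def2-TZVP; on a next step of the class allow for as much. For this step the sum is 57.1 kcal/mol and the barrier at ωB97M-V/def2-TZVP 56.7 kcal/mol: 0.4 kcal/mol apart, within the allowance; without the median added the miss is 3.4 kcal/mol; this step is one of the 39 steps counted.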